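Look at the reaction as drawn, and begin with what sits on the atoms that react: `C[CH:10]=[CH2:6].C[C:7](=[O:5])[O:9][OH:2]>>C[C@@H:10]1[CH2:6][O:2]1.C[C:7]([OH:5])=[O:9]`. What do you see on the alkene side? One partner is propene, `[CH2:6]=[CH:10]C`, with its double bond between C10 and C6. C10 carries one hydrogen and a methyl group. C6 is a methylene end, with two hydrogens and no other group. The two alkene carbons are therefore different as drawn: one bears a substituent and the other bears none. And the other partner? It is peracetic acid, `C[C:7](=[O:5])[O:9][OH:2]`, and here you read along a chain. C7 carries a methyl group, the doubly bonded O5 and the singly bonded O9. O9 is joined to O2, and O2 carries H2. So O2, the oxygen at the end of the chain, has O9 as its neighbour on one side and H2 on the other, while the carbonyl group stands one atom further along, next to O9. On the right you find the epoxide `C[C@@H]1CO1` and acetic acid `CC(=O)O`.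

As drawn, from left to right, this step is an epoxidation of an alkene by a peracid (the Prilezhaev reaction).

What must change to get from left to right? Start with O2. C6-O2 forms and C10-O2 forms, so O2 ends up bonded to both alkene carbons. The epoxide as drawn is a three-membered ring of two carbons and one oxygen. C6-C10 drops to a single bond, and the methyl group is still there on C10 in the product. To get away from the peracid, O2 has to give up both of its old neighbours: O2-O9 breaks and O2-H2 breaks. Where does H2 go? H2-O5 forms, which puts the hydrogen on the oxygen that was the carbonyl oxygen. That leaves the two oxygens on C7 with their roles exchanged: C7-O5 drops to a single bond, and O9-C7 rises to a double bond. The methyl group on C7 stays where it is. How many bonds is that in all? Three bonds form, two break, and three more change their order, all in the same step.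

Energies are electronic, at B3LYP-D3(BJ)/def2-SVP in the gas phase, counted from the complex of the two partners; how far a bond has come means the share made of its change in Wiberg bond order between the path's two ends. 19.5 kcal/mol up to the saddle point, -54.7 kcal/mol from end to end of the path. The saddle point has C6-O2 at 2.05 Å (bond order 0.34), C10-O2 at 2.07 Å (bond order 0.30), H2-O5 at 1.59 Å (bond order 0.17), O2-H2 at 1.02 Å (bond order 0.69) and O2-O9 at 1.85 Å (bond order 0.51). On the mean the several forming and breaking bonds have come 29% of their way at the saddle point; the 120 steps of its class computed alike show a median of 28%, eight of ten between 23% and 32%: this step lies inside that span. Cut in two at their median reaction energy, -52.6 kcal/mol, these steps part so: the more downhill half has its saddle points at a median of 27%, the other half at 29%: in this class the bonds have come less far at the saddle points of the more downhill steps; this step is of the more downhill half. Beside two other classes computed alike, from the most downhill on, each with its median reaction energy and the median of how far the bonds have come at its saddle points: this step's class, 120 steps: -52.6 kcal/mol, 28%; a 4 pi electrocyclic ring closure of a pentadienyl cation, 43 steps: -19.5 kcal/mol, 29%; an azide-tetrazole ring closure, 382 steps: +0.9 kcal/mol, 36%. In this step's class the bonds have come within 5 points of the class's median in eight of ten or more of the steps: so much to allow for on a next step of the class; less far the more downhill that next step is. At the more reliable ωB97M-V/def2-TZVP the median reaction energy for the azide-tetrazole ring closure would be about -5 kcal/mol in place of +0.9 kcal/mol, so over half of the steps counted for it are downhill, not uphill.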